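When someone quotes "the barrier" for this step, which number do they mean, and how many could they quote?

Start with the two molecules as drawn. In `O=[C:1]=[CH:3]Cl`, C1 is the central carbon of the ketene and still carries its oxygen, and its neighbour C3 bears the chlorine and a hydrogen. In `[O:4]=[C:9]=CBr`, C9 is the central carbon and O4 is its oxygen, while the bromine sits on the terminal carbon next to C9. The bonds C3-C9 and C1-O4 form. C3-C1 drops to a single bond, and C9-O4 does too. The product `O=C1O/C(=C/Br)[C@@H]1Cl` holds a four-membered ring.

As drawn, from left to right, this step is a [2+2] cycloaddition of two ketenes to a 4-alkylidene beta-lactone (the diketene type).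

The forecaster reasoned that the halogens would make the central carbons more electrophilic and the terminal carbons less nucleophilic. It expected the oxygen lone pairs to assist, so that the barrier would stay under that of a simple alkene adding to a ketene. The forecaster argued that two cumulated double bonds would be traded for two new sigma bonds. It expected the four-membered ring to temper that gain and the product to lie beneath the separated ketenes.

Now for the count itself: unless something else is named, an energy here is an electronic energy at ωB97M-V/def2-TZVP on geometries from B3LYP-D3(BJ)/def2-SVP in the gas phase, and a barrier is counted from the separated molecules. The calculation puts this step at a barrier in electronic energy above the separated molecules at ωB97M-V/def2-TZVP//B3LYP-D3(BJ)/def2-SVP in the gas phase that comes to 17.7 kcal/mol. The blind forecast of 21.0 kcal/mol for the barrier in electronic energy above the separated molecules at ωB97M-V/def2-TZVP//B3LYP-D3(BJ)/def2-SVP in the gas phase came out 3.3 kcal/mol too high. For the step from end to end, the computed result is a reaction energy in electronic energy between the separate, relaxed molecules of the two sides at ωB97M-V/def2-TZVP//B3LYP-D3(BJ)/def2-SVP in the gas phase that comes to -35.6 kcal/mol. On that second quantity, the blind forecast of -25.0 kcal/mol for the reaction energy in electronic energy between the separate, relaxed molecules of the two sides at ωB97M-V/def2-TZVP//B3LYP-D3(BJ)/def2-SVP in the gas phase came out 10.6 kcal/mol too high.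

Now move the zero. The same saddle point also carries a barrier in electronic energy above the complex of the two partners at ωB97M-V/def2-TZVP//B3LYP-D3(BJ)/def2-SVP in the gas phase that comes to 20.8 kcal/mol. Counted from the complex of the two partners the barrier in electronic energy at B3LYP-D3(BJ)/def2-SVP in the gas phase is 4.8 kcal/mol higher than counted from the separated molecules. Keep basis-set superposition in mind: with a double-zeta basis, partners that sit close use each other's basis functions, so the complex and the saddle point both come out a few kcal/mol too low relative to the separated molecules.

Next, keep the geometries and change the method. With the saddle point and the minima on both sides kept as optimised at B3LYP-D3(BJ)/def2-SVP, the barrier in electronic energy above the separated molecules in the gas phase comes to 15.4 kcal/mol at B3LYP-D3(BJ)/def2-SVP, 14.3 kcal/mol at PBE0-D3(BJ)/def2-TZVP, 18.8 kcal/mol at ωB97X-D/def2-SVP, 20.0 kcal/mol at ωB97X-D/def2-TZVP and 17.7 kcal/mol at ωB97M-V/def2-TZVP. Each change can also be read as a step away from the method that made the geometries. In electronic energy in the gas phase, the change from B3LYP-D3(BJ)/def2-SVP to PBE0-D3(BJ)/def2-TZVP//B3LYP-D3(BJ)/def2-SVP lowers the barrier, counted from the separated molecules, by 1.1 kcal/mol. In electronic energy in the gas phase, the change from B3LYP-D3(BJ)/def2-SVP to ωB97X-D/def2-SVP//B3LYP-D3(BJ)/def2-SVP raises the barrier, counted from the separated molecules, by 3.4 kcal/mol. In electronic energy in the gas phase, the change from B3LYP-D3(BJ)/def2-SVP to ωB97X-D/def2-TZVP//B3LYP-D3(BJ)/def2-SVP raises the barrier, counted from the separated molecules, by 4.6 kcal/mol.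

Last comes the surrounding medium, with two continuum models for each of two solvents. Going from the gas phase to a conductor-like polarizable continuum model of acetonitrile at B3LYP-D3(BJ)/def2-SVP, in electronic energy, lowers the barrier, counted from the separated molecules, by 1.4 kcal/mol, and going from the gas phase to the SMD (solvation model based on density) continuum model of acetonitrile at B3LYP-D3(BJ)/def2-SVP, in electronic energy, lowers the barrier, counted from the separated molecules, by 2.0 kcal/mol. Going from the gas phase to a conductor-like polarizable continuum model of toluene at B3LYP-D3(BJ)/def2-SVP, in electronic energy, moves the barrier, counted from the separated molecules, by 0.7 kcal/mol, which counts as about the same, and going from the gas phase to the SMD (solvation model based on density) continuum model of toluene at B3LYP-D3(BJ)/def2-SVP, in electronic energy, moves the barrier, counted from the separated molecules, by 1.0 kcal/mol, which counts as about the same.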